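Every bond in this molecule, and the stereocentre on the ring carbon that carries the amino nitrogen, stays the same on both sides of the step, and a single drawing serves for both: `c1(c(OC)ncc(-c2cc3c([NH:1][C@H]4CC[CH2:6][N:5]([CH2:7]4)[C:8](=[O:4])[CH:3]4[CH2:2]CN(CC4)C)ncnc3cc2)c1)C#N`. No bond forms or breaks: this is a rotation around the bond from carbon to nitrogen of a tertiary amide. Look first at N5. It sits in a six-membered piperidine ring between C6 and C7, and its third bond goes to the carbonyl carbon C8. C8 holds O4 and, through C3, a second piperidine ring, whose far nitrogen bears a methyl group. Now follow the first ring from C7 to the next carbon: there hangs the amino nitrogen with H1, joined to a fused aromatic core of two rings, which ends in a pyridine ring with methoxy and cyano groups. The origin of both geometries and energies is the neural network potential OrbMol v2. What does the drawing leave open? Which of C6 and C7 faces O4 at each end? What happens to the axis itself, and does N5 stay planar on the way? Can H1 ever reach O4? And does the other ring on C8 simply wait?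

Take the ends first. In the starting form C6 stands on the side of O4, and in the final form C7 does. At the top of the barrier the torsion O4-C8-N5-C6 comes to 69°; it is about -10° in the starting form and about 150° in the final form. The torsion O4-C8-N5-C7 reads -65° at the top of the barrier, against about 180° in the starting form and about -5° in the final form. At the top of the barrier C6 and C7 straddle the carbonyl plane and lean toward O4.

Now the axis. C8-N5 is 1.37 Å in the starting form, 1.43 Å at the top of the barrier and 1.36 Å in the final form. And N5? In the starting form the total of the bond angles around N5 is 359°, at the top of the barrier about 345°, in the final form 355°. Turn to the carbonyl on the other side of that axis. At the top of the barrier C8-O4 stands at 1.21 Å; it is 1.22 Å in the starting form and 1.23 Å in the final form. C8-C3 moves from 1.52 Å through 1.50 Å at the top of the barrier to 1.53 Å.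

What about the amino hydrogen on the ring? In the starting form the contact H1···O4 is 3.5 Å, at the top of the barrier 1.9 Å, in the final form 2.0 Å. And the second ring? The group joined through C8-C3 turns as well: in the starting form the dihedral angle N5-C8-C3-C2 is about -155°, at the top of the barrier -172°, in the final form about 125°.

OrbMol v2 approximates ωB97M-V/def2-TZVPD. What, then, does the whole turn cost? Energies are gas-phase electronic energy, measured from the first minimum. The path crosses a saddle point 14.6 kcal/mol above the start. The path started from a single initial conformer. Counted from the start, the final form is 2.7 kcal/mol higher. From the final form, the path back costs 11.9 kcal/mol for the reverse step. Just one of the two paths over the top was calculated.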